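`O=c1o[cH:9][cH:7][cH:8][c:3]1C(F)(F)F.FC(F)(F)[C:6]#[CH:4]>>O=C1O[C@@H:9]2[CH:7]=[CH:8][C@@:3]1(C(F)(F)F)[C:6](C(F)(F)F)=[CH:4]2`

`O=c1o[cH:9][cH:7][cH:8][c:3]1C(F)(F)F.COB(OC)[C:6]#[CH:4]>>COB(OC)[C:6]1=[CH:4][C@H:9]2OC(=O)[C@:3]1(C(F)(F)F)[CH:8]=[CH:7]2`

As drawn, from left to right, either reaction is a Diels-Alder reaction of a 2-pyrone with an alkyne.

One group is all that changes: C6 of the alkyne carries a trifluoromethyl group in the trifluoromethyl member, and a dimethoxyboryl group, a boron with two methoxy groups on it, in the dimethoxyboryl member. That group sits directly on C6, a reacting atom. The alkyne is terminal in both: C6 and C4 share the triple bond, and C4 carries a hydrogen.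

The other partner is one and the same molecule in both members, a pyrone. Its ring has six members: the ring oxygen, a carbonyl carbon and four further carbons. The diene runs C3, C8, C7, C9. C3 stands next to the carbonyl carbon and carries its own trifluoromethyl group, and C9 is bonded to the ring oxygen.

Two bonds form, C3-C6 and C9-C4, and none breaks as drawn. Within the diene, C3-C8 and C7-C9 each drop to a single bond, and C8-C7 rises to a double bond. C6-C4 goes from triple to double.

Each product is a bridged bicyclic lactone. A new carbocycle runs through C3, C8, C7, C9, C4 and C6, and the carbonyl carbon and ring oxygen bridge C3 and C9. The varied group stands on the alkene carbon C6, bonded to C3.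

The energies at both levels rest on the geometries optimised at B3LYP-D3(BJ)/def2-SVP; at 1.0 kcal/mol or less a gap counts as too close to call; every barrier below is an electronic energy in the gas phase; both members' barriers are counted from the separated molecules.

For the trifluoromethyl member the barrier at M06-2X/def2-TZVP is 25.0 kcal/mol, for the dimethoxyboryl member it is 20.1 kcal/mol, a gap of 4.9 kcal/mol with the dimethoxyboryl member as the lower.

At ωB97M-V/def2-TZVP one finds a barrier of 24.4 kcal/mol for the trifluoromethyl member and of 19.5 kcal/mol for the dimethoxyboryl member; the gap is 4.9 kcal/mol, and the lower barrier is the dimethoxyboryl member's.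

Set against M06-2X/def2-TZVP, ωB97M-V/def2-TZVP moves the trifluoromethyl member's barrier by -0.6 kcal/mol and the dimethoxyboryl member's by -0.6 kcal/mol; the gap, the dimethoxyboryl member's barrier less the trifluoromethyl member's, stays at -4.9 kcal/mol: no move, to the tenth.

Taking the counted pairs of the class together, 533 pairs of 315 reactions, the median size of a barrier's move is 0.5 kcal/mol, that of a gap's move 0.3 kcal/mol; 0.6 kcal/mol or less holds for eight of ten gaps; counted over the 319 pairs whose gap is called at M06-2X/def2-TZVP: the same order at ωB97M-V/def2-TZVP in 273, the other order in none, too close to call in 46; this pair is one of those counted.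

If a further pair of this class is in question, the gap at ωB97M-V/def2-TZVP is usually found within 0.6 kcal/mol of the gap at M06-2X/def2-TZVP; against a gap's 0.3 kcal/mol, a barrier's own median move is 0.5 kcal/mol: more, but not twice as much; these numbers leave aside how near either level comes to the truth.

This pair's gap moves by 0.0 kcal/mol, within the 0.6 kcal/mol that eight of ten keep; the pair's order holds: the dimethoxyboryl member has the lower barrier at M06-2X/def2-TZVP and at ωB97M-V/def2-TZVP.

How often such an estimate holds was counted on some computed cases of the class; for further cases it may hold less often.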